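What can be said about the height of this barrier before anything is computed for this molecule? The drawings come first.

The reactant is `CN(C)[NH:6]/[N:8]=[CH:4]\[CH2:5]C`. A dimethylamino nitrogen is bonded to N6, which carries H6. N6 is joined to N8, and N8 is doubly bonded to C4. C4 holds the ethyl group through C5. The products are `C[CH3:5]` and `CN(C)[N:6]=[N+:8]=[CH-:4]`.

Which bonds must change to get from one side to the other? C5-C4 breaks, so the ethyl group leaves the chain. N6-H6 breaks as well, and C5-H6 forms, so the departing carbon takes the hydrogen along and ethane results. In the remaining fragment N6-N8 is drawn single in the reactant and double in the product, N8 carries a formal positive charge and C4 a formal negative one.

To which group of reactions does this step belong? The class is defined by the bonds that form, break and change their bond order (C5-H6 forms, C5-C4 and N6-H6 break, and N6-N8 changes its bond order), by one reactant molecule and by the RGD1 data set, computed anew at B3LYP-D3(BJ)/def2-SVP; nothing else is shared by rule. The numbers of the class are counted over 30 of the reactions of this class from the RGD1 data set that we have computed anew, each with a path of our own that joins its two ends.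

An energy now needs its convention: unless something else is named, an energy here is an electronic energy at ωB97M-V/def2-TZVP on geometries from B3LYP-D3(BJ)/def2-SVP in the gas phase, and a barrier is counted from the minimum at the reactant end of the path.

How high do the barriers of that group lie? Counted over those reactions, the result is a median barrier of the class of 74.1 kcal/mol in electronic energy above the minimum at the reactant end of the path. This median is the anchor, a number of the group and a statement about nothing else.

What does the card say for this molecule, and how close did it come? As for the barrier, the class card's estimate of 74.0 kcal/mol for the barrier in electronic energy above the minimum at the reactant end of the path at ωB97M-V/def2-TZVP//B3LYP-D3(BJ)/def2-SVP in the gas phase, made without this reaction, came out 15.3 kcal/mol too low.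

How far does such an estimate stray within the group itself? The same procedure gives a mean absolute error of 8.5 kcal/mol for the card's own estimate of the barrier in electronic energy (the median of the other members), each member left out in turn.

What does the calculation on this molecule itself find? The climb to the saddle point comes out as an 89.3 kcal/mol barrier in electronic energy above the minimum at the reactant end of the path at ωB97M-V/def2-TZVP//B3LYP-D3(BJ)/def2-SVP in the gas phase. Across the whole path there is a reaction energy of 46.1 kcal/mol in electronic energy between the minima at the two ends of the path at ωB97M-V/def2-TZVP//B3LYP-D3(BJ)/def2-SVP in the gas phase.

Where on the path does the saddle point stand? By the computed geometry, the saddle point is central.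

How long are the three reacting bonds at the saddle points of the group? For the new bond to hydrogen the card has a median C5-H6 length of 1.44 Å at the transition states of the class and a 90th-percentile C5-H6 length of 1.51 Å. For the bond between the two carbons it has a 10th-percentile C5-C4 length of 2.13 Å. The bond from nitrogen to hydrogen spans a 10th-percentile N6-H6 length of 1.21 Å to a 90th-percentile N6-H6 length of 1.40 Å.

What did the card say for the lengths in this reaction? For the forming bond, the class card's estimate of 1.44 Å for C5-H6 at the transition state, made without this reaction, came out 0.08 Å too long. For the carbon-carbon bond, the class card's estimate of 2.46 Å for C5-C4 at the transition state, made without this reaction, came out 0.11 Å too long. For the bond from nitrogen to hydrogen, the class card's estimate of 1.26 Å for N6-H6 at the transition state, made without this reaction, came out 0.04 Å too short.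

And the geometry of this reaction's own saddle point? The optimised structure has C5-H6 at 1.36 Å and C5-C4 at 2.35 Å and N6-H6 at 1.30 Å at the transition state.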